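`CC[C:5](C)=[N+:3]=[N-:9].FC(F)[C:1]#[CH:7]`

Let us start with the groups on the reacting atoms. C5 carries a methyl group and an ethyl group, and it is joined to N3, which bears the formal positive charge. N3 is joined in turn to N9, the end of the chain, which bears the formal negative charge. In the other molecule, C1 and C7 are the two carbons of the triple bond: C1 carries the difluoromethyl group and C7 carries a hydrogen. Here is the step on the board: `CC[C:5](C)=[N+:3]=[N-:9].FC(F)[C:1]#[CH:7]>>CC[C@:5]1(C)[N:3]=[N:9][CH:7]=[C:1]1C(F)F`.

As drawn, from left to right, this step is a 1,3-dipolar cycloaddition of a diazo compound to an alkyne.

Two bonds form, C5-C1 and N9-C7. C5-N3 drops to a single bond, and C1-C7 is drawn as a double bond in the product, where C5 is a stereocentre carrying its methyl and ethyl groups. At the saddle point, the reacting atoms C5, N3, N9, C7 and C1 form a ring of five atoms.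

We have the saddle point and the minima on both sides optimised at B3LYP-D3(BJ)/def2-SVP, in gas phase, and each other level is a single point on those geometries. What does the dispersion term do to the barrier of this one saddle point? What happens when we change the functional and the basis set in one move? How high is the barrier at each level? As our convention, here the level is B3LYP-D3(BJ)/def2-SVP in the gas phase, energies are told in electronic energy and a barrier is measured from the separated molecules, save where something else is named.

We begin with the dispersion term. At B3LYP-D3(BJ)/def2-SVP, in electronic energy, the D3(BJ) dispersion term lowers the barrier, counted from the separated molecules, by 7.8 kcal/mol. Next comes the level with another functional and another basis set. In electronic energy in the gas phase, the change from B3LYP-D3(BJ)/def2-SVP to M06-2X/def2-TZVP//B3LYP-D3(BJ)/def2-SVP raises the barrier, counted from the separated molecules, by 5.7 kcal/mol.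

Now for the barriers themselves, level by level. Keeping the structures of the saddle point and of the minima on both sides as B3LYP-D3(BJ)/def2-SVP gave them, the barrier in electronic energy above the separated molecules in the gas phase is 3.6 kcal/mol at B3LYP-D3(BJ)/def2-SVP, 11.4 kcal/mol at B3LYP/def2-SVP and 9.3 kcal/mol at M06-2X/def2-TZVP.

What about the two ends of the step, taken in the same order of levels? The calculation assigns the step a -62.9 kcal/mol reaction energy in electronic energy between the separate, relaxed molecules of the two sides at B3LYP-D3(BJ)/def2-SVP in the gas phase. Next on the board we write a -54.8 kcal/mol reaction energy in electronic energy between the separate, relaxed molecules of the two sides at B3LYP/def2-SVP//B3LYP-D3(BJ)/def2-SVP in the gas phase. The third entry is a -59.8 kcal/mol reaction energy in electronic energy between the separate, relaxed molecules of the two sides at M06-2X/def2-TZVP//B3LYP-D3(BJ)/def2-SVP in the gas phase.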